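Question: in the step `COCC(=O)[N:4]=[S@@:1](C(C)C)[CH2:3][CH:9]=[CH2:8]>>COCC(=O)[N:4]([CH2:8][CH:9]=[CH2:3])[S:1]C(C)C`, which bonds change, what barrier does the calculation give, and where does that barrier stand among steps of its class?

Answer: C8-N4 has to be made and C3-S1 has to be broken. As drawn, from left to right, this step is a [2,3] rearrangement of an allyl sulfilimine to an N-allyl sulfenamide. In the reactant, S1 is drawn as a stereocentre. It carries an isopropyl group, a double bond to N4 and the allyl chain, in which the methylene C3 stands on sulfur and is joined through C9 to the terminal alkene carbon C8. N4 carries a methoxyacetyl group, with the carbonyl carbon directly on nitrogen. Along the three-carbon chain, C9-C3 rises to a double bond and C8-C9 drops to a single bond. In the product, N4 bears three single bonds: to C8, to the carbonyl carbon and to S1. C3 is now the terminal alkene carbon, and S1 bears two single bonds, to N4 and to the isopropyl group.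

The geometries come from B3LYP-D3(BJ)/def2-SVP; the barriers, electronic energies in the gas phase, count from the reactant at its lowest located minimum. 18.4 kcal/mol at B3LYP/def2-SVP, 16.9 kcal/mol at B3LYP-D3(BJ)/def2-SVP: this step's barrier moves by -1.5 kcal/mol between the two. Over 70 steps of the class, computed alike, that change has a median of -2.0 kcal/mol; its middle eight tenths run from -3.3 kcal/mol to -0.8 kcal/mol: this step lies inside that span. Take what B3LYP/def2-SVP gives for the barrier of a next step computed alike, add the class's median, and the result estimates the B3LYP-D3(BJ)/def2-SVP barrier within an allowance of 1.3 kcal/mol: in the class itself that held for eight of ten or more of the steps. Left as it stands, this step's 18.4 kcal/mol at B3LYP/def2-SVP lies 1.5 kcal/mol from its barrier at B3LYP-D3(BJ)/def2-SVP; after the median is added the sum, 16.4 kcal/mol, stands 0.5 kcal/mol away, within the allowance. The 70 steps counted do not include this step.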